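On seeing `C[C:9](C)=[CH:4]/[C:2](N)=[C:6](\C)N` beside `C[C:9]1(C)[CH:4]=[C:2](N)[C:6]1(C)N`, the forecaster thought of a thermal ring closure of a four-carbon diene. The forecaster pictured the two end carbons turning in the same sense, so that the ends of the pi system would overlap in phase.

What the drawings show is plain enough. The chain runs C9, C4, C2, C6. C9 carries two methyl groups, C4 a hydrogen, C2 an amino group, and C6 a methyl group and an amino group. In the product the four carbons make a four-membered ring. C6-C9 forms. C9-C4 drops to a single bond, C2-C6 drops to a single bond, and C2-C4 rises to a double bond. Nothing breaks, and the product side is one molecule.

The forecaster reasoned that both carbons of the new bond would end up carrying four non-hydrogen neighbours, and that this should push up the energy of the transition state and of the small ring. The forecaster argued that the two amino groups would feed electrons into the pi system and ease the turning of the ends, but that they would also stabilise the open diene, so their net effect on the barrier was expected to be small. The forecaster judged that the closed ring would give up the conjugation of the diene, so the closure should cost energy. From all this a high barrier was expected. The forecaster concluded that the cyclic array of electrons would keep the transition state balanced between the two sides, with the new bond expected at a stretched length between the open ends and a full single bond.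

Now to what the calculation gives, geometry before energy. The reacting atoms form a ring of four atoms at the saddle point, and the calculation puts C6-C9 at 2.24 Å at the transition state. A word on definitions: bond orders are Wiberg bond orders in the IAO basis and charges are IAO charges, at B3LYP-D3(BJ)/def2-SVP on the data set's geometries. For the new bond the calculation gives a bond order of 0.43 for C6-C9 at the transition state, and C6-C9 has made 46% of its change in bond order. Around the rest of the ring it gives a bond order of 1.29 for C9-C4, a bond order of 1.51 for C2-C4 and a bond order of 1.19 for C2-C6. The two carbons being joined carry 0.09 e on C6 and 0.01 e on C9.

For the energies, barriers are counted from the reactant as the data set optimised it on its own; unless something else is named they are given in electronic energy, in the gas phase, at B3LYP-D3/TZVP. The RGD1 data set gives the energies, at B3LYP-D3/TZVP; ours, on the set's geometries, are the bond orders and charges, at B3LYP-D3(BJ)/def2-SVP; the set assigned the saddle point to this reaction with a trained classifier, and it reports no path followed from it at a DFT level. For the closure the calculation gives a barrier in electronic energy at B3LYP-D3/TZVP in the gas phase (above the reactant as the data set optimised it on its own) that comes to 38.7 kcal/mol. Between the open diene and the ring it gives a reaction energy of 15.9 kcal/mol in electronic energy at B3LYP-D3/TZVP in the gas phase (between the molecules of the two sides, each as the data set optimised it on its own). For the ring opening again it gives a reverse barrier of 22.8 kcal/mol in electronic energy at B3LYP-D3/TZVP in the gas phase (above the product as the data set optimised it on its own).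

On the barrier: the blind forecast of 40.0 kcal/mol for the barrier in electronic energy at B3LYP-D3/TZVP in the gas phase (above the reactant as the data set optimised it on its own) was 1.3 kcal/mol too high, which counts as a hit. On the length of the new bond: the blind forecast of 2.15 Å for C6-C9 at the transition state was 0.09 Å too short, which counts as a hit. On the position of the saddle point: the blind forecast that the transition state would be central holds: the saddle point is central.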